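How does the step `C[C:7]1=[CH:10][CH2:3][S:9](=O)(=O)[CH2:2][CH:6]=[C:1]1c1ccccc1Cl>>C/[C:7]([CH:10]=[CH2:3])=[C:1](\c1ccccc1Cl)[CH:6]=[CH2:2].O=[S:9]=O` run, and how high is its barrier?

S9 carries two oxygens and is bonded to the two methylene carbons C2 and C3. C2 stands next to C6, and C6 is double-bonded to C1, which carries the aryl ring with its ortho chlorine. C3 stands next to C10, and C10 is double-bonded to C7, which carries the methyl group. C1 and C7 are bonded to each other, and this closes a seven-membered ring. Two bonds break, C3-S9 and C2-S9. C3-C10, C7-C1 and C6-C2 each rise to a double bond, while C10-C7 and C1-C6 each drop to a single bond. Loss of S9 with its two oxygens leaves an open chain of six carbons: C2, C6, C1, C7, C10 and C3.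

The step drawn here, read from left to right, is a cheletropic loss of sulfur dioxide from a 2,7-dihydrothiepine 1,1-dioxide to a hexa-1,3,5-triene whose middle double bond is cis along the chain. In the triene that forms, the chain runs cis through the middle double bond, so the two other groups on that bond, one of them a methyl group, stand cis to each other; whether the bond is labelled E or Z depends only on the priority ranks of its groups.

From the structures alone, the forecaster reasoned that six pi electrons allow one single event. Both carbon-sulfur bonds would stretch in the same transition state, with no intermediate. The forecaster argued that electron density building at C2 would spread over C6 and C1 into the aryl ring. It expected the methyl-bearing unit at C3 to be a weaker donor, so C2-S9 should stretch ahead of C3-S9. The forecaster judged the electronic balance of the conversion to be roughly even, so the transition state should sit near the middle of the path. The forecaster concluded that the barrier should be one that heating could overcome.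

Now the path itself. Energies are given in electronic energy at B3LYP-D3(BJ)/def2-SVP in the gas phase, unless something else is named, and a barrier is counted from the minimum at the reactant end of the path, and the bond orders are of Wiberg's kind, in the IAO basis.

Where does the transition state lie? The transition state lies at 49% of the stretch of the path in which the bonds change. The bonds to read at this point are C3-S9 and C2-S9: 49% into the stretch of the path in which the bonds change, the electronic energy at B3LYP-D3(BJ)/def2-SVP in the gas phase stands at 22.6 kcal/mol above the minimum at the reactant end of the path; C3-S9 is 2.52 Å long (bond order 0.19), C2-S9 is 2.30 Å long (0.30). As to its position by bond order, the blind forecast that the transition state would be central does not hold: the two breaking bonds have made 67% of their change in bond order at the transition state, on average: by that measure (under 40% early, over 60% late) it is late; where it lies on the way, in per cent of the stretch, is another measure.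

How high is this saddle point? The calculation gives a 39.4 kcal/mol barrier in electronic energy above the minimum at the reactant end of the path at ωB97M-V/def2-TZVP//B3LYP-D3(BJ)/def2-SVP in the gas phase. Beside it stands a 22.6 kcal/mol barrier in electronic energy above the minimum at the reactant end of the path at B3LYP-D3(BJ)/def2-SVP in the gas phase. The blind forecast of 32.0 kcal/mol for the barrier in electronic energy above the minimum at the reactant end of the path at B3LYP-D3(BJ)/def2-SVP in the gas phase was 9.4 kcal/mol too high.

Do C3-S9 and C2-S9 change together or one after the other? The blind forecast that C2-S9 would change before C3-S9 along the path has the numbers leaning against it: the lengths and bond orders at the transition state put C3-S9 ahead, though not by enough on every measure for a firm call. The forecast that the path would run in one stage holds: along the path the bonds change in one stage.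

Then look again at C3-S9 and C2-S9: 98% into the stretch of the path in which the bonds change, the electronic energy at B3LYP-D3(BJ)/def2-SVP in the gas phase stands at 18.7 kcal/mol above the minimum at the reactant end of the path; C3-S9 is 2.96 Å long (bond order 0.03), C2-S9 is 2.77 Å long (0.08). At 98% of that stretch the path is not yet at its end: the energy there lies 2.8 kcal/mol above the minimum at the product end of the path. For the whole step the calculation finds a reaction energy in electronic energy between the minima at the two ends of the path at B3LYP-D3(BJ)/def2-SVP in the gas phase that comes to 15.9 kcal/mol. At this level the step is more uphill than the roughly even balance that the forecaster expected. B3LYP-D3(BJ)/def2-SVP puts this step's reaction energy too low: on the same geometries ωB97M-V/def2-TZVP gives +25.2 kcal/mol.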